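`CCC[C-:7]([C:4](C)=[CH2:8])[N+:3](C)=[CH2:2]>>CCC[C:7]1=[C:4](C)[CH2:8][CH2:2][N:3]1C`

`C[C:4](=[CH2:8])[C-:7](c1ccccc1Cl)[N+:3](C)=[CH2:2]>>C[C:4]1=[C:7](c2ccccc2Cl)[N:3](C)[CH2:2][CH2:8]1`

Read from left to right, both reactions drawn here are of one class: each is a 1,5-electrocyclisation of a C-vinyl azomethine ylide.

One group differs between the two structures: the propyl member has a propyl chain on C7, and the 2-chlorophenyl member has a benzene ring there, joined through one ring carbon, with chlorine on the ring carbon adjacent to it. Everything else is shared. Each reactant holds an open chain of five atoms: C2, N3, C7, C4 and C8. C2 is a methylene doubly bonded to N3; N3 also bears a methyl and the formal positive charge; C7 bears the formal negative charge; C4 bears a methyl and is doubly bonded to the methylene C8. The two chain ends join: C2-C8 forms, and no bond breaks. C7-C4 rises to a double bond, while N3-C2 and C4-C8 each drop to a single bond. The varied group sits on C7, the middle atom of the chain. C7 is not an end of the new bond: it stands two bonds from C2 and two bonds from C8. Each product is a neutral five-membered ring with one nitrogen. In it, N3 and C4 keep their methyls, C7 keeps the varied group, and the ring double bond lies between C7 and C4.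

The zero of both barriers is the reactant at its lowest located minimum; no structure is optimised anew for the other kind of energy: geometries and harmonic frequencies are those of B3LYP-D3(BJ)/def2-SVP; which barrier is the lower is said only for gaps over 1.0 kcal/mol; every barrier below is computed at B3LYP-D3(BJ)/def2-SVP in the gas phase; the free energies are for 298.15 K, each molecule taken as an ideal gas at 1 atm.

For the propyl member the barrier in electronic energy is 8.8 kcal/mol, for the 2-chlorophenyl member it is 10.9 kcal/mol: the propyl member has the lower barrier, by 2.1 kcal/mol.

In free energy one finds a barrier of 8.6 kcal/mol for the propyl member and of 10.7 kcal/mol for the 2-chlorophenyl member; the propyl member's is the lower by 2.1 kcal/mol.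

Going from electronic energy to free energy, the barrier of the propyl member moves by -0.2 kcal/mol, that of the 2-chlorophenyl member by -0.2 kcal/mol; the gap, the 2-chlorophenyl member's barrier less the propyl member's, stays at +2.1 kcal/mol: unchanged to the tenth.

Over 169 counted pairs, made of 127 reactions of this class, the sizes of the moves have these medians: 0.3 kcal/mol for a barrier, 0.3 kcal/mol for a gap; for eight of ten gaps the move is 0.5 kcal/mol or less; of the 86 pairs whose gap is called in electronic energy, the order in free energy is the same in 82, the reverse in none and too close to call in 4; the class's count takes in this pair too.

Where a further pair of the class comes in, carry the gap over from electronic energy to free energy unchanged and allow 0.5 kcal/mol, which covers eight cases of ten; the barriers themselves move no further in this class: 0.3 kcal/mol in the median against 0.3 kcal/mol; none of these numbers says how accurate the harmonic treatment is.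

For this pair the gap's move is 0.0 kcal/mol: within the 0.5 kcal/mol that covers eight cases of ten; and the order stands: the lower barrier is the propyl member's in electronic energy and in free energy.

How often such an estimate holds was counted on some computed cases of the class; for further cases it may hold less often.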